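`C[N-:7][N+:9]#[C:5]C(F)(F)F.CO[C:2]#[CH:8]>>CO[c:2]1[n:7](C)[n:9][c:5](C(F)(F)F)[cH:8]1`

`C[N-:7][N+:9]#[C:5]c1ccc(F)cc1.CO[C:2]#[CH:8]>>CO[c:2]1[n:7](C)[n:9][c:5](-c2ccc(F)cc2)[cH:8]1`

One class holds both reactions shown: taken from left to right as drawn, either one is a 1,3-dipolar cycloaddition of a nitrile imine to an alkyne.

The trifluoromethyl member and the 4-fluorophenyl member share one partner on the left-hand side, the alkyne: a triple bond joins C2, which carries a methoxy group, to C8, which carries a hydrogen. The other left-hand partner in each member is a chain of three atoms, N7, N9 and C5. N7 carries a methyl group and a formal negative charge, N9 carries a formal positive charge, and a triple bond joins N9 to C5. Each right-hand side is one molecule with a five-membered ring of N7, N9, C5, C8 and C2 and no formal charges. For both members, the right-hand side has two new bonds, C5-C8 and N7-C2. Both triple bonds are gone: C5-N9 and C2-C8 stand there as ring bonds.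

The one group that changes is the group on C5, a trifluoromethyl group in the trifluoromethyl member and a 4-fluorophenyl group in the 4-fluorophenyl member. On each side it sits directly on an atom whose bonds change: on the left-hand side on C5 at the end of the triple bond to N9, on the right-hand side on ring atom C5 between N9 and C8. The other new bond, N7-C2, does not touch C5: N9 lies between C5 and N7, and C8 between C5 and C2. In the trifluoromethyl group, the carbon on C5 bears three fluorines. In the 4-fluorophenyl group, a six-membered carbon ring is attached to C5, with fluorine on the ring carbon opposite that attachment.

Both reaction energies are defined alike: the difference between the separate, relaxed molecules of the two sides, with the left-hand side subtracted; neither kind of energy has structures of its own: structures and harmonic frequencies are those of B3LYP-D3(BJ)/def2-SVP; which member has the lower, that is the more negative, reaction energy is said only for differences above 1.0 kcal/mol; only the kind of energy changes; level and medium stay B3LYP-D3(BJ)/def2-SVP and the gas phase; the conditions behind a free energy are an ideal gas at 1 atm for each molecule, and 298.15 K; where two molecules become one, the free motion of two is traded for vibration in one, and the entropy so lost puts the reaction energy in free energy above the electronic one.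

In electronic energy the trifluoromethyl member shows a reaction energy of -125.1 kcal/mol, the 4-fluorophenyl member one of -120.8 kcal/mol; the trifluoromethyl member's reaction energy is the lower of the two, by 4.3 kcal/mol.

For the reaction energy in free energy the calculation returns -105.6 kcal/mol for the trifluoromethyl member and -100.3 kcal/mol for the 4-fluorophenyl member; the difference comes to 5.3 kcal/mol, and the lower value belongs to the trifluoromethyl member.

The difference, the 4-fluorophenyl member's reaction energy less the trifluoromethyl member's, is what a formal exchange would cost or give: the 4-fluorophenyl member's reaction forwards together with the trifluoromethyl member's backwards.

The step from electronic energy to free energy changes the reaction energy of the trifluoromethyl member by +19.5 kcal/mol and that of the 4-fluorophenyl member by +20.5 kcal/mol; with its sign, the difference is +4.3 kcal/mol before and +5.3 kcal/mol after the change, 1.0 kcal/mol apart.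

In this class, where 114 pairs of 136 reactions are counted, signs aside, the median is 19.5 kcal/mol for a reaction energy's shift and 0.4 kcal/mol for a difference's change, and 1.0 kcal/mol bounds the change in eight pairs out of ten; a lower member is named in electronic energy in 87 pairs; in free energy that member stays lower in 83, gives way in 1, and the call is too close in 3; this pair is part of that count.

If the pair is a new one of this class, no correction is applied: the difference in electronic energy is taken over in free energy, and eight times out of ten that misses by 1.0 kcal/mol or less; the lower member stays the lower in 83 of 87 pairs that can be ranked; single reaction energies are shifted at least twice as much, 19.5 kcal/mol against 0.4 kcal/mol in the median; whether the harmonic treatment is right in itself, these counts do not say.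

Carried over unchanged, this pair's difference would be off by 1.0 kcal/mol, within the 1.0 kcal/mol allowed; and the trifluoromethyl member keeps the lower reaction energy from electronic energy to free energy.

How often such an estimate holds was counted on some computed cases of the class; for further cases it may hold less often.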